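Let us start with what stands on the board. The diene `[CH2:1]=[CH:5][C:4](=[CH2:8])C(F)(F)F` carries a trifluoromethyl group on C4, an inner carbon, and its two ends C1 and C8 are plain methylene groups. In the partner `[CH2:6]=[CH:3]C(N)=O` the amide group sits on C3, and C6 is a methylene end. C1-C3 forms and C8-C6 forms, so a six-membered ring closes, `NC(=O)[C@H:3]1[CH2:1][CH:5]=[C:4](C(F)(F)F)[CH2:8][CH2:6]1`. C5-C4 rises to a double bond, still bearing the trifluoromethyl group, while C1-C5, C4-C8 and C3-C6 drop to single bonds. The path we look at is the endo one, with the diene s-cis.

How high would one put the climb from the drawings alone? The forecaster reasoned that the trifluoromethyl group pulls electrons out of the diene, which should not help against a partner that it thought electron-poor as well. The forecaster judged the amide to be the weaker helper among acrylic groups, since it thought the nitrogen lone pair feeds into the carbonyl. The barrier was therefore expected to lie somewhat above that of an ordinary pairing of this type. For the reaction energy the forecaster argued that two pi bonds would be traded for two sigma bonds, which should release a lot of energy.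

Now we need a convention: energies are given in electronic energy at ωB97M-V/def2-TZVP//B3LYP-D3(BJ)/def2-SVP in the gas phase, unless something else is named, and a barrier is counted from the separated molecules. For the saddle point we then have a 16.0 kcal/mol barrier in electronic energy above the separated molecules at ωB97M-V/def2-TZVP//B3LYP-D3(BJ)/def2-SVP in the gas phase. On the climb: the blind forecast of 25.0 kcal/mol for the barrier in electronic energy above the separated molecules at ωB97M-V/def2-TZVP//B3LYP-D3(BJ)/def2-SVP in the gas phase was 9.0 kcal/mol too high. Across the whole step the calculation finds a -50.6 kcal/mol reaction energy in electronic energy between the separate, relaxed molecules of the two sides at ωB97M-V/def2-TZVP//B3LYP-D3(BJ)/def2-SVP in the gas phase. The blind forecast of -40.0 kcal/mol for the reaction energy in electronic energy between the separate, relaxed molecules of the two sides at ωB97M-V/def2-TZVP//B3LYP-D3(BJ)/def2-SVP in the gas phase was 10.6 kcal/mol too high.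

That same saddle point can be quoted in other kinds of energy. With the vibrations at rest counted in, going from electronic energy to electronic energy with zero-point energy at B3LYP-D3(BJ)/def2-SVP in the gas phase raises the barrier, counted from the separated molecules, by 1.7 kcal/mol. The enthalpy of activation is the enthalpy of the transition state minus that of the starting point, thermal energy of both included. Here we write down a 16.8 kcal/mol barrier in enthalpy above the separated molecules at ωB97M-V/def2-TZVP//B3LYP-D3(BJ)/def2-SVP in the gas phase. The next column on the board is the free energy, where going from electronic energy to free energy (harmonic, 1 atm) at B3LYP-D3(BJ)/def2-SVP in the gas phase raises the barrier, counted from the separated molecules, by 14.6 kcal/mol. Treating the low modes with care, we get a 31.4 kcal/mol barrier in free energy (low modes after Grimme, 1 atm) above the separated molecules at ωB97M-V/def2-TZVP//B3LYP-D3(BJ)/def2-SVP in the gas phase. Changing the standard state gives a 29.6 kcal/mol barrier in free energy (low modes after Grimme, 1 M) above the separated molecules at ωB97M-V/def2-TZVP//B3LYP-D3(BJ)/def2-SVP in the gas phase.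

From where do we count? The two partners can meet in a complex, and from there the saddle point stands as a 20.5 kcal/mol barrier in electronic energy above the complex of the two partners at ωB97M-V/def2-TZVP//B3LYP-D3(BJ)/def2-SVP in the gas phase. In free energy that second zero yields a 23.1 kcal/mol barrier in free energy (low modes after Grimme, 1 atm) above the complex of the two partners at ωB97M-V/def2-TZVP//B3LYP-D3(BJ)/def2-SVP in the gas phase.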